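`COC(=O)[C:8](C)=[N+:1]=[N-:5].CCOC[C:9]#[CH:2]`

Two new bonds have to be made, C8-C9 and N5-C2, in `COC(=O)[C:8](C)=[N+:1]=[N-:5].CCOC[C:9]#[CH:2]>>CCOC[C:9]1=[CH:2][N:5]=[N:1][C@:8]1(C)C(=O)OC`. No bond is drawn as breaking outright: C8-N1 drops to a single bond, and C9-C2, drawn triple in the alkyne, is drawn double in the product. C8 carries the methyl and the ester group, C9 carries the ethoxymethyl chain, and C2 keeps its hydrogen. C8, C9, C2, N5 and N1 make up a ring of five atoms in the product. The step drawn here, read from left to right, is a 1,3-dipolar cycloaddition of a diazo compound to an alkyne.

A sceptic asks where a barrier comes from before asking its size. Which structures stand behind the numbers? The saddle point and the minima on both sides were optimised at B3LYP-D3(BJ)/def2-SVP in gas phase, and every further level is a single point on those geometries. At the saddle point the reacting atoms form a ring of five atoms.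

What are the barrier and the reaction energy at the level of the geometry, and what are they at each other level? Throughout, energies are given in electronic energy at B3LYP-D3(BJ)/def2-SVP in the gas phase and a barrier is counted from the separated molecules, unless something else is named. The calculation arrives at a barrier that comes to 12.7 kcal/mol above the separated molecules, in electronic energy at B3LYP-D3(BJ)/def2-SVP in the gas phase. The two sides of the step are separated by a reaction energy that comes to -49.1 kcal/mol between the separate, relaxed molecules of the two sides, in electronic energy at B3LYP-D3(BJ)/def2-SVP in the gas phase.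

What has to be known next is the effect of exchanging the basis set alone. The step now shows a barrier that comes to 11.1 kcal/mol above the separated molecules, in electronic energy at B3LYP-D3(BJ)/6-31G(d)//B3LYP-D3(BJ)/def2-SVP in the gas phase. Its two sides come with a reaction energy that comes to -52.1 kcal/mol between the separate, relaxed molecules of the two sides, in electronic energy at B3LYP-D3(BJ)/6-31G(d)//B3LYP-D3(BJ)/def2-SVP in the gas phase. Going from B3LYP-D3(BJ)/def2-SVP to B3LYP-D3(BJ)/6-31G(d)//B3LYP-D3(BJ)/def2-SVP, in electronic energy in the gas phase, lowers the barrier, counted from the separated molecules, by 1.6 kcal/mol.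

And what does B3LYP/def2-SVP say about the same structures? The saddle point stands at a barrier that comes to 23.0 kcal/mol above the separated molecules, in electronic energy at B3LYP/def2-SVP//B3LYP-D3(BJ)/def2-SVP in the gas phase. For the two sides there is a reaction energy that comes to -38.9 kcal/mol between the separate, relaxed molecules of the two sides, in electronic energy at B3LYP/def2-SVP//B3LYP-D3(BJ)/def2-SVP in the gas phase. Going from B3LYP-D3(BJ)/def2-SVP to B3LYP/def2-SVP//B3LYP-D3(BJ)/def2-SVP, in electronic energy in the gas phase, raises the barrier, counted from the separated molecules, by 10.3 kcal/mol.

One more functional remains to be asked, with one basis set and then another. What does ωB97X-D/6-311+G(d,p) give? The step has a barrier that comes to 18.0 kcal/mol above the separated molecules, in electronic energy at ωB97X-D/6-311+G(d,p)//B3LYP-D3(BJ)/def2-SVP in the gas phase. Beside it stands a reaction energy that comes to -50.8 kcal/mol between the separate, relaxed molecules of the two sides, in electronic energy at ωB97X-D/6-311+G(d,p)//B3LYP-D3(BJ)/def2-SVP in the gas phase. Going from B3LYP-D3(BJ)/def2-SVP to ωB97X-D/6-311+G(d,p)//B3LYP-D3(BJ)/def2-SVP, in electronic energy in the gas phase, raises the barrier, counted from the separated molecules, by 5.3 kcal/mol.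

The last question goes to the other basis set. Here the step has a barrier that comes to 20.1 kcal/mol above the separated molecules, in electronic energy at ωB97X-D/def2-TZVP//B3LYP-D3(BJ)/def2-SVP in the gas phase. Beside it stands a reaction energy that comes to -48.1 kcal/mol between the separate, relaxed molecules of the two sides, in electronic energy at ωB97X-D/def2-TZVP//B3LYP-D3(BJ)/def2-SVP in the gas phase. Going from B3LYP-D3(BJ)/def2-SVP to ωB97X-D/def2-TZVP//B3LYP-D3(BJ)/def2-SVP, in electronic energy in the gas phase, raises the barrier, counted from the separated molecules, by 7.4 kcal/mol.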